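Reaction as drawn, with labels: `COC(=O)C[C:2]#[N+:5][S-:6].c1csc([C:1]#[CH:9])c1>>COC(=O)C[c:2]1[n:5][s:6][cH:9][c:1]1-c1cccs1`. Reading the reacting atoms off it: C2, the carbon end of the left-hand molecule, carries a methylene, and that methylene carries a methyl ester group; C1, one alkyne carbon of the right-hand molecule, carries a thienyl ring, attached through the ring carbon next to the ring sulfur; C9, the other alkyne carbon, carries a hydrogen.

The step drawn here, read from left to right, is a 1,3-dipolar cycloaddition of a nitrile sulfide to an alkyne.

The nitrile sulfide `COC(=O)C[C:2]#[N+:5][S-:6]` has a three-atom reacting chain of C2, N5 and S6, with C2-N5 drawn as a triple bond, a formal plus charge on N5 and a formal minus charge on S6. The alkyne `[CH:9]#[C:1]c1cccs1` is an ethynylthiophene whose triple bond is C1-C9. The product side holds one molecule, the isothiazole `COC(=O)C[c:2]1[n:5][s:6][cH:9][c:1]1-c1cccs1`. Two bonds form: C2-C1, between the nitrile carbon and the thienyl-bearing alkyne carbon, and S6-C9, between the sulfur and the hydrogen-bearing alkyne carbon. No drawn bond breaks. The new bonds close a five-membered ring of C2, N5, S6, C9 and C1. C2-N5 and C1-C9, triple bonds on the reactant side, are ring bonds of the isothiazole on the product side, and the formal charges on N5 and S6 are gone from the drawing.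

Throughout this class two molecules become one; energies, geometries and harmonic frequencies alike come from B3LYP-D3(BJ)/def2-SVP, gas phase; both reaction energies are taken between the separate, relaxed molecules of the two sides, the reactant side's energy being taken off the product side's; each species counts as an ideal gas at 1 atm, 298.15 K. This step's reaction energy: -83.0 kcal/mol in electronic energy, -64.0 kcal/mol in free energy; the correction is +19.0 kcal/mol. By itself the entropy term is +16.0 kcal/mol: of two molecules' translation and rotation only one molecule's is left in the product; beside the entropy term stands +3.0 kcal/mol of zero-point energy and thermal enthalpy. Taking every class together, over 22,021 computed steps in which two molecules become one, none larger than 28 non-hydrogen atoms, the correction has a median of +18.1 kcal/mol, and four in five lie between +16.1 kcal/mol and +19.7 kcal/mol; for a step whose class is not counted, that gives: electronic reaction energy plus 18.1 kcal/mol, margin 2.0 kcal/mol. That count is mostly of cycloadditions, though, and a whole class of any kind can lie outside its margin, often at about 15 kcal/mol. Within the class, over 396 counted steps, the correction has its median at +17.4 kcal/mol; +15.9 kcal/mol to +19.4 kcal/mol holds four of five; the step told here stands inside that range. On a further step of the class the estimate of the reaction energy in free energy is its electronic reaction energy plus 17.4 kcal/mol, give or take 2.0 kcal/mol, that range's farthest reach from its median; the two margins come from how far the corrections scatter; the error of the level itself is in neither. Here the rule by the count of molecules yields -64.9 kcal/mol and the calculation -64.0 kcal/mol: a gap of 0.9 kcal/mol, inside that rule's margin of 2.0 kcal/mol. The class's rule, worked likewise: -83.0 kcal/mol plus 17.4 kcal/mol gives -65.6 kcal/mol, 1.6 kcal/mol from the computed -64.0 kcal/mol, inside the class's margin of 2.0 kcal/mol; on this step the rule by the count of molecules is the closer of the two.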